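For the step `C/[C:4](=[N:1]/[N:2](N)N)[C:5](=O)O>>C[C:4]#[N:1].N[N:2](N)[C:5](=O)O`, how high is the barrier, and how does that number differ from one level of theory to another?

Begin with the bonds that change. N2-C5 forms, while C5-C4 breaks and N2-N1 breaks. C4-N1 is drawn double in the reactant and triple in the product. Now look at the atoms around them. In the reactant, C4 carries the methyl group and the carboxylic acid carbon C5, and N2 carries two amino groups besides N1. In the products, C5 stands on N2, and C4 and N1 leave as a separate small molecule with its methyl group still on C4. At the saddle point the reacting atoms C4, N1, N2 and C5 form a ring of four atoms.

The saddle point and the minima on both sides were optimised at B3LYP-D3(BJ)/def2-SVP, and the other levels are single points on those structures. That leaves three questions for you. How high is the barrier at the geometry's own level? What do the other levels give? And how large is each shift?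

What follows is electronic energy at B3LYP-D3(BJ)/def2-SVP in the gas phase wherever nothing else is named, with each barrier counted from the minimum at the reactant end of the path. The geometry's own level gives a barrier in electronic energy above the minimum at the reactant end of the path at B3LYP-D3(BJ)/def2-SVP in the gas phase that comes to 55.4 kcal/mol. The next level keeps the basis set and leaves off the dispersion term. Its single point yields a barrier in electronic energy above the minimum at the reactant end of the path at B3LYP/def2-SVP//B3LYP-D3(BJ)/def2-SVP in the gas phase that comes to 56.1 kcal/mol. The last level has another functional and another basis set. Its single point yields a barrier in electronic energy above the minimum at the reactant end of the path at M06-2X/def2-TZVP//B3LYP-D3(BJ)/def2-SVP in the gas phase that comes to 60.9 kcal/mol.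

Now take the energy of the whole step, from one end of the path to the other. The geometry's own level gives a -27.4 kcal/mol reaction energy in electronic energy between the minima at the two ends of the path at B3LYP-D3(BJ)/def2-SVP in the gas phase. The next single point yields a -27.3 kcal/mol reaction energy in electronic energy between the minima at the two ends of the path at B3LYP/def2-SVP//B3LYP-D3(BJ)/def2-SVP in the gas phase. The last one yields a -32.8 kcal/mol reaction energy in electronic energy between the minima at the two ends of the path at M06-2X/def2-TZVP//B3LYP-D3(BJ)/def2-SVP in the gas phase.

What, then, are the shifts in the barrier? Take the levels in the same sequence. At B3LYP-D3(BJ)/def2-SVP, in electronic energy, the D3(BJ) dispersion term moves the barrier, counted from the minimum at the reactant end of the path, by 0.7 kcal/mol, which counts as about the same. And for the last level, going from B3LYP-D3(BJ)/def2-SVP to M06-2X/def2-TZVP//B3LYP-D3(BJ)/def2-SVP, in electronic energy in the gas phase, raises the barrier, counted from the minimum at the reactant end of the path, by 5.5 kcal/mol.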